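Start with what hangs on the reacting atoms: `N#Cc1ccc([N:3]=[N+:6]=[N-:7])cc1.CS(=O)(=O)/[CH:1]=[CH:4]/C>>CS(=O)(=O)[C@@H:1]1[N:7]=[N:6][N:3](c2ccc(C#N)cc2)[C@H:4]1C`. On the left is an aryl azide. Its chain of three nitrogens, N3, N6 and N7, is tied to a benzene ring through N3, and the same ring carries a cyano group para to that nitrogen. As drawn, N6 has a formal positive charge and N7 a formal negative charge, and N7 is the free end of the chain. The other partner is an alkene with one group at each end. C1 holds a methylsulfonyl group, a sulfur with two oxygens and a methyl on it, and C4 holds a plain methyl group. Each of the two alkene carbons also keeps one hydrogen.

As drawn, from left to right, this step is a 1,3-dipolar cycloaddition of an azide to an alkene.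

Comparing the two sides of the arrow, two bonds form: N3-C4, which joins the aryl-bearing nitrogen to the methyl-bearing carbon, and N7-C1, which joins the free end of the chain to the sulfone-bearing carbon. The drawn product is a five-membered ring of C1, N7, N6, N3 and C4. In that drawing C4-C1 drops to a single bond and N3-N6 drops to a single bond. The aryl ring stays on N3, the sulfone on C1 and the methyl on C4.

Now to the calculation. Unless the sentence names something else, read every energy as electronic energy at B3LYP-D3(BJ)/def2-SVP in the gas phase and every barrier as measured from the complex of the two partners. The bond orders are of Wiberg's kind, in the IAO basis.

Look at the gap from N3 to C4 and the gap from N7 to C1: once 4% of the stretch of the path in which the bonds change lies behind, the electronic energy at B3LYP-D3(BJ)/def2-SVP in the gas phase has come to 11.7 kcal/mol above the complex of the two partners; N3-C4 measures 2.48 Å (bond order 0.07), N7-C1 measures 2.58 Å (0.05).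

Where along this stretch is the top of the climb? The transition state lies at 43% of the stretch of the path in which the bonds change. The climb to it comes out as a barrier of 20.3 kcal/mol in electronic energy above the complex of the two partners at B3LYP-D3(BJ)/def2-SVP in the gas phase. On the same structures, a second method gives a barrier of 23.9 kcal/mol in electronic energy above the complex of the two partners at ωB97M-V/def2-TZVP//B3LYP-D3(BJ)/def2-SVP in the gas phase.

How far have the forming bonds got at that top? At the transition state the two forming bonds stand, on average, at 35% of their change in bond order; under 40% counts as early and over 60% as late, so it is early; the per cent of the stretch measures something else, the place on the way.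

Do N3-C4 and N7-C1 move at the same time or in turn? Along the path N3-C4 and N7-C1 change together. The path has a single stage.

Turn again to the pairs N3 with C4 and N7 with C1: once 100% of the stretch of the path in which the bonds change lies behind, the electronic energy at B3LYP-D3(BJ)/def2-SVP in the gas phase has come to 11.5 kcal/mol below the complex of the two partners; N3-C4 measures 1.56 Å (bond order 0.90), N7-C1 measures 1.55 Å (0.96).

From the point at 100% of that stretch the energy has 10.1 kcal/mol yet to fall to the minimum at the product end of the path. The step has a reaction energy that comes to -21.6 kcal/mol in electronic energy between the minima at the two ends of the path at B3LYP-D3(BJ)/def2-SVP in the gas phase.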